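Given `CCC[C@@H:1]([SiH3:7])[C:4](C)=[O:5]>>CCC/[CH:1]=[C:4](\C)[O:5][SiH3:7]`, the forecaster pictured a silicon atom bound at once to the carbon it leaves and to the oxygen it reaches. As drawn, from left to right, this step is a 1,3-shift of a silyl group from carbon to oxygen.

In the drawn reactant, Si7 stands on C1, C1 also carries the propyl chain and is joined to C4, and C4 bears a methyl group and the carbonyl oxygen O5. In the drawn product, Si7 stands on O5, and C1 and C4 are the two ends of a carbon-carbon double bond. The Si7-O5 bond forms and the Si7-C1 bond breaks, while C1-C4 rises to a double bond and C4-O5 drops to a single bond. Silicon carries three hydrogens in both structures.

The forecaster reasoned that a closed cycle of Si7, C1, C4 and O5 would compress the angle at silicon and carry an intrinsic cost. It thought that pentacoordinate silicon would lower that cost. It guessed one value for the free-energy barrier from that balance. The forecaster expected the Si7-C1 bond to be clearly stretched at the transition state. It reasoned that the Si7-O5 bond should be forming to a similar fractional extent. The forecaster concluded that the transition state should be central, and it guessed a distance for each of these two bonds.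

Unless something else is named, an energy here is a free energy (low modes after Grimme, 1 M) at PBE0-D3(BJ)/def2-TZVP on geometries from B3LYP-D3(BJ)/def2-SVP in the gas phase, and a barrier is counted from the reactant at its lowest located minimum. For the step as a whole the balance comes to a -6.2 kcal/mol reaction energy in free energy (low modes after Grimme, 1 M) between the separate, relaxed molecules of the two sides at PBE0-D3(BJ)/def2-TZVP//B3LYP-D3(BJ)/def2-SVP in the gas phase. The climb to the transition state is the next question. The calculation gives a barrier in free energy (low modes after Grimme, 1 M) above the reactant at its lowest located minimum at PBE0-D3(BJ)/def2-TZVP//B3LYP-D3(BJ)/def2-SVP in the gas phase that comes to 26.5 kcal/mol. The blind forecast of 30.0 kcal/mol for the barrier in free energy (low modes after Grimme, 1 M) above the reactant at its lowest located minimum at PBE0-D3(BJ)/def2-TZVP//B3LYP-D3(BJ)/def2-SVP in the gas phase was 3.5 kcal/mol too high.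

The geometry comes next, beginning with the bond that breaks. The optimised reactant has an Si7-C1 distance of 1.91 Å at the reactant end of the path. The saddle point shows an Si7-C1 distance of 2.25 Å at the transition state. The forecast of 2.35 Å for Si7-C1 was 0.10 Å too long, which counts as a hit. Concerning the bond that forms, the same structure has an Si7-O5 distance of 1.92 Å. The forecast of 2.05 Å for Si7-O5 was 0.13 Å too long, which counts as a hit. For the finished bond the computed structure has an Si7-O5 distance of 1.68 Å at the product end of the path.

Charges and bond orders describe the same event in another way. The charges are IAO charges and the bond orders are of Wiberg's kind, in the IAO basis, at B3LYP-D3(BJ)/def2-SVP. Si7 carries a charge of 0.61 e on Si7 at the reactant end of the path, set beside a charge of 0.75 e on Si7 at the transition state. O5 carries a charge of -0.40 e on O5 at the reactant end of the path, set beside a charge of -0.50 e on O5 at the transition state. C1 carries a charge of -0.41 e on C1 at the reactant end of the path, set beside a charge of -0.36 e on C1 at the transition state.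

Along the path the bonds change in one stage. Around silicon the calculation finds Si7-O5 with a bond order of 0.45 at the transition state and Si7-C1 with a bond order of 0.41. Across the carbon framework and its oxygen there stand C1-C4 with a bond order of 1.35 and C4-O5 with a bond order of 1.36. Si7-O5 has made 55% of its change in bond order, and Si7-C1 has made 54% of its change in bond order. The two forming and breaking bonds have made 55% of their change in bond order on average. On the look of the saddle point, the blind forecast that the transition state would be central holds: this is a central transition state.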